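`Clc1ccc([C:9]([CH:1]=[C:7]=[O:6])=[O:8])cc1.C[C:4](C(F)(F)F)=[O:10]>>C[C@@:4]1(C(F)(F)F)[O:8][C:9](c2ccc(Cl)cc2)=[CH:1][C:7](=[O:6])[O:10]1`

`Clc1cccc([C:9]([CH:1]=[C:7]=[O:6])=[O:8])c1.C[C:4](C(F)(F)F)=[O:10]>>C[C@:4]1(C(F)(F)F)[O:8][C:9](c2cccc(Cl)c2)=[CH:1][C:7](=[O:6])[O:10]1`

Read from left to right, both reactions drawn here are of one class: each is a [4+2] cycloaddition of an alpha-oxoketene with a carbonyl compound to a 1,3-dioxin-4-one.

What stays the same in the 4-chlorophenyl member and the 3-chlorophenyl member is the ketone partner and the whole chain of reacting atoms. The ketone has its carbonyl carbon C4 double-bonded to O10, and C4 also bears a methyl group and a trifluoromethyl group. The other partner is an alpha-oxoketene in both members: C9 is double-bonded to O8 and singly bonded to C1, C1 is double-bonded to C7, and C7 is double-bonded to O6.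

Two bonds form in both reactions: O8-C4 and C7-O10. No bond breaks as drawn. In the same step, C9-C1 rises to a double bond. O8-C9 drops to a single bond, C1-C7 drops to a single bond, and C4-O10 drops to a single bond.

The one group that is changed is the chlorophenyl group on C9. C9 is bonded directly to O8, an atom that gains a new bond, and the aryl ring stands on C9 in both members. The chlorine atom is further off, on the aryl ring and outside the reacting chain: para to the ring carbon bonded to C9 in the 4-chlorophenyl member, meta to it in the 3-chlorophenyl member.

Each product has a six-membered ring with two ring oxygens. Read around the ring, its atoms are C4, O8, C9, C1, C7 and O10. C7 keeps O6 as a carbonyl oxygen outside the ring, C4 keeps its methyl and trifluoromethyl groups, and C9 keeps its chlorophenyl group.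

Two barriers that lie 1.0 kcal/mol or less apart count as too close to call; the zero of both barriers is the separated molecules; electronic energy and the gas phase hold for every barrier here; the geometries come from B3LYP-D3(BJ)/def2-SVP for both levels.

At M06-2X/def2-TZVP the calculation gives 5.2 kcal/mol for the 4-chlorophenyl member and 3.9 kcal/mol for the 3-chlorophenyl member: the two lie 1.3 kcal/mol apart, and the 3-chlorophenyl member has the lower barrier.

The 4-chlorophenyl member comes to a barrier of 3.6 kcal/mol at ωB97M-V/def2-TZVP, the 3-chlorophenyl member to one of 2.2 kcal/mol; the gap is 1.4 kcal/mol, and the lower barrier is the 3-chlorophenyl member's.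

Set against M06-2X/def2-TZVP, ωB97M-V/def2-TZVP moves the 4-chlorophenyl member's barrier by -1.6 kcal/mol and the 3-chlorophenyl member's by -1.7 kcal/mol; the 3-chlorophenyl member's barrier less the 4-chlorophenyl member's makes a gap of -1.3 kcal/mol before the change and of -1.4 kcal/mol after, a move of 0.1 kcal/mol.

Across 628 counted pairs of 377 reactions in this class, the median size of a barrier's move is 1.3 kcal/mol, that of a gap's move 0.3 kcal/mol; 0.6 kcal/mol or less holds for eight of ten gaps; among the 302 pairs with a called gap at M06-2X/def2-TZVP the order is the same at ωB97M-V/def2-TZVP for 245, the other way round for none and too close to call for 57; this pair is one of those counted.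

With a further pair of the class in view, the gap at ωB97M-V/def2-TZVP is estimated as the gap at M06-2X/def2-TZVP, plus or minus 0.6 kcal/mol in eight cases of ten; a barrier by itself moves by 1.3 kcal/mol in the median, at least twice as far as a gap (0.3 kcal/mol); these numbers leave aside how near either level comes to the truth.

With 0.1 kcal/mol, the move of this pair's gap lies within the 0.6 kcal/mol that eight of ten keep; the pair's order holds: the 3-chlorophenyl member has the lower barrier at M06-2X/def2-TZVP and at ωB97M-V/def2-TZVP.

How often such an estimate holds was counted on some computed cases of the class; for further cases it may hold less often.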